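`C=CC/[N+:5]([O-:7])=[CH:8]/c1ccccc1.FC(F)(F)[C:6]#[CH:2]`

I start with the ring at the saddle point: five reacting atoms, N5, O7, C2, C6 and C8, in this step: `C=CC/[N+:5]([O-:7])=[CH:8]/c1ccccc1.FC(F)(F)[C:6]#[CH:2]>>C=CC[N:5]1[O:7][CH:2]=[C:6](C(F)(F)F)[C@H:8]1c1ccccc1`. As drawn, from left to right, this step is a 1,3-dipolar cycloaddition of a nitrone to an alkyne.

I read the structures. C8 carries the phenyl ring and is double-bonded to N5. N5 also carries O7 and the allyl chain. C6 carries the trifluoromethyl group, and C2 carries a hydrogen. Two bonds form: C8-C6 and O7-C2. C8-N5 drops to a single bond. C6-C2 is a triple bond on the left and a double bond on the right. The drawn product holds a five-membered ring, with N5 and O7 as neighbours.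

Now I pin down the geometries. The saddle point and the minima on both sides were optimised at B3LYP-D3(BJ)/def2-SVP in the gas phase. Every other level here is a single point on those geometries. Three things are open. How high is the barrier at the level of the geometries? What does each other level give for this saddle point? How large is each shift?

I need energies now. Here the level is B3LYP-D3(BJ)/def2-SVP in the gas phase, energies are told in electronic energy and a barrier is measured from the separated molecules, save where something else is named. The calculation gives a barrier that comes to 5.5 kcal/mol above the separated molecules, in electronic energy at B3LYP-D3(BJ)/def2-SVP in the gas phase.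

I move to the single points. The first of them gives a barrier that comes to 11.4 kcal/mol above the separated molecules, in electronic energy at B3LYP-D3(BJ)/def2-TZVP//B3LYP-D3(BJ)/def2-SVP in the gas phase. Next comes a barrier that comes to 15.3 kcal/mol above the separated molecules, in electronic energy at B3LYP/6-31G(d)//B3LYP-D3(BJ)/def2-SVP in the gas phase. The third yields a barrier that comes to 10.9 kcal/mol above the separated molecules, in electronic energy at ωB97X-D/6-311+G(d,p)//B3LYP-D3(BJ)/def2-SVP in the gas phase.

Now the two ends of the path. What lies between the two sides of the step? I begin with the level of the geometries. The step has a reaction energy that comes to -52.8 kcal/mol between the separate, relaxed molecules of the two sides, in electronic energy at B3LYP-D3(BJ)/def2-SVP in the gas phase. The single points come in the same order. The first gives a reaction energy that comes to -44.6 kcal/mol between the separate, relaxed molecules of the two sides, in electronic energy at B3LYP-D3(BJ)/def2-TZVP//B3LYP-D3(BJ)/def2-SVP in the gas phase. The second gives a reaction energy that comes to -45.5 kcal/mol between the separate, relaxed molecules of the two sides, in electronic energy at B3LYP/6-31G(d)//B3LYP-D3(BJ)/def2-SVP in the gas phase. The third gives a reaction energy that comes to -53.5 kcal/mol between the separate, relaxed molecules of the two sides, in electronic energy at ωB97X-D/6-311+G(d,p)//B3LYP-D3(BJ)/def2-SVP in the gas phase.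

Back to the barrier, for the shifts. I keep my order of levels. In electronic energy in the gas phase, the change from B3LYP-D3(BJ)/def2-SVP to B3LYP-D3(BJ)/def2-TZVP//B3LYP-D3(BJ)/def2-SVP raises the barrier, counted from the separated molecules, by 5.9 kcal/mol. I turn to the second single point. In electronic energy in the gas phase, the change from B3LYP-D3(BJ)/def2-SVP to B3LYP/6-31G(d)//B3LYP-D3(BJ)/def2-SVP raises the barrier, counted from the separated molecules, by 9.8 kcal/mol. One level remains. In electronic energy in the gas phase, the change from B3LYP-D3(BJ)/def2-SVP to ωB97X-D/6-311+G(d,p)//B3LYP-D3(BJ)/def2-SVP raises the barrier, counted from the separated molecules, by 5.4 kcal/mol.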